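In `N#CC/[CH:8]=[CH:9]/[CH2:7][O:6][CH:1]=[CH2:3]` an oxygen atom, O6, joins a vinyl group, C1 and C3, to an allylic methylene, C7. That methylene is bonded to C9, which is drawn with a trans double bond to C8. C8 in turn carries a methylene group that ends in a cyano group, so the only substituent next to the reacting atoms stands on C8. The terminal carbon C3 carries hydrogen alone. Counting along the chain from C3 through C1, O6, C7 and C9 to C8 gives six atoms, with a double bond at each end of the chain and the ether oxygen between them. In the product `N#CC[C@@H:8]([CH2:3][CH:1]=[O:6])[CH:9]=[CH2:7]` the C3-C8 bond forms and the O6-C7 bond breaks. C1-O6 rises to a double bond, which leaves an aldehyde, and C7-C9 rises to a double bond, which leaves a terminal vinyl group. C3-C1 drops to a single bond, and C9-C8 drops to a single bond. C8 becomes a stereocentre that holds the vinyl group, the cyanomethyl group and the new methylene of the aldehyde arm. At the saddle point the reacting atoms form a ring of six atoms in a chair shape, located at B3LYP-D3(BJ)/def2-SVP, as were the minima on both sides. How high does this saddle point lie above the reactant, and what does the step release? On the convention, what follows is electronic energy at B3LYP-D3(BJ)/def2-SVP in the gas phase wherever nothing else is named, with each barrier counted from the reactant at its lowest located minimum. The optimisation's own level yields a barrier in electronic energy above the reactant at its lowest located minimum at B3LYP-D3(BJ)/def2-SVP in the gas phase that comes to 29.4 kcal/mol. Across the step the same treatment returns a -17.5 kcal/mol reaction energy in electronic energy between the separate, relaxed molecules of the two sides at B3LYP-D3(BJ)/def2-SVP in the gas phase. What does a single point with the second basis set give for the same structures? The calculation finds a barrier in electronic energy above the reactant at its lowest located minimum at B3LYP-D3(BJ)/6-31G(d)//B3LYP-D3(BJ)/def2-SVP in the gas phase that comes to 27.1 kcal/mol. As for the shift, set against B3LYP-D3(BJ)/def2-SVP, B3LYP-D3(BJ)/6-31G(d)//B3LYP-D3(BJ)/def2-SVP lowers the barrier, counted from the reactant at its lowest located minimum, by 2.3 kcal/mol, both in electronic energy in the gas phase. The two sides are then separated by a -18.7 kcal/mol reaction energy in electronic energy between the separate, relaxed molecules of the two sides at B3LYP-D3(BJ)/6-31G(d)//B3LYP-D3(BJ)/def2-SVP in the gas phase. What remains is the third level, again as single points. It delivers a barrier in electronic energy above the reactant at its lowest located minimum at M06-2X/def2-TZVP//B3LYP-D3(BJ)/def2-SVP in the gas phase that comes to 35.6 kcal/mol. For the step as a whole it comes with a -15.4 kcal/mol reaction energy in electronic energy between the separate, relaxed molecules of the two sides at M06-2X/def2-TZVP//B3LYP-D3(BJ)/def2-SVP in the gas phase. For the barrier, set against B3LYP-D3(BJ)/def2-SVP, M06-2X/def2-TZVP//B3LYP-D3(BJ)/def2-SVP raises the barrier, counted from the reactant at its lowest located minimum, by 6.2 kcal/mol, both in electronic energy in the gas phase.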